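How high is the barrier for this molecule? We turn to the drawing: `C(OC(C[N:3]([C@@H:8]1[C@@:6]([OH:9])([CH2:4][CH2:7][CH2:2][CH2:5]1)[C:1]#Cc1ccccc1)Cc1ccccc1)=O)C` The moving part is the all-carbon ring C8-C5-C2-C7-C4-C6, with N3 on C8 and both O9 and C1 on C6. N3 carries a benzyl group and an arm ending in an ethyl ester, O9 is a hydroxyl, and C1 begins an alkyne capped by a phenyl ring. The step is a cyclohexane ring moving out of its chair. We keep our eyes on C8 and C6, the two neighbouring ring carbons that hold all the substituents. Both energies and geometries stem from OrbMol v2 (a neural network potential). The chair is the one in which N3 on C8 is equatorial, O9 on C6 is equatorial and C1 on C6 is axial. The path starts from this chair, which need not be the lower one. From the chair the ring goes over to a twist-boat.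

The forecaster started from the bare cyclohexane ring, taking its crest and its twist-boat as the baseline and then adjusting for the substituents. In the chair, the forecaster reasoned, the amine at N3 spread its arms away from the ring, O9 sat gauche to N3 and could donate a hydrogen bond to the amine lone pair, and the slim alkyne rod cost little in its axial seat. Along the path the torsion about C8-C6 had to shift, which squeezed N3 against O9 and the alkyne and was expected to strain the hydrogen bond near the crest. The forecaster therefore placed the barrier slightly above that of the parent ring, all the more if the flattened segment lay by this crowded bond. In the twist-boat the N3-C8-C6-O9 torsion could stay near gauche, letting the hydrogen bond largely survive, while the amine could take a pseudo-equatorial position and the alkyne gave up part of its strain. Those gains nearly cancelled the added crowding, and the forecaster put the end only slightly above the parent gap.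

Now we read the calculation. Barriers count from the starting form, as gas-phase electronic energy. The ring makes a climb of 10.8 kcal/mol to the saddle point. The path was followed from a single initial conformer. The guess for the barrier, 11.2 kcal/mol, was 0.4 kcal/mol too high. The end lies 6.3 kcal/mol above the start. For the end minus the start the forecast came to 5.8 kcal/mol, 0.5 kcal/mol too low. From the twist-boat the path pays 4.5 kcal/mol for the reverse step. The total pucker of the ring moves from 0.57 Å through 0.57 Å at the top to 0.76 Å. The step stops short of the other chair, which was left out. The substituents stay on C8 and C6 throughout, just as the drawing places them. The potential stands in for ωB97M-V in def2-TZVPD.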